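`C[C:6]1(C)[O:4][CH:3]=[C:1]1c1ccccc1F`

Two methyl groups sit on C6 and an ortho-fluorophenyl group sits on C1 in the reaction as drawn, `C[C:6]1(C)[O:4][CH:3]=[C:1]1c1ccccc1F>>C[C:6](C)=[C:1](c1ccccc1F)[CH:3]=[O:4]`. The ring on the left has four atoms. O4 links C6 to C3, C3 carries one hydrogen, and a double bond joins C3 to C1. As drawn, from left to right, this step is a four-electron ring opening of a 2H-oxete.

Which bonds have to change? O4-C6 breaks, and it is the one bond drawn as breaking. C3-C1 drops to a single bond. O4-C3 rises to a double bond, and on the right C3 is the carbon of an aldehyde group. C1-C6 rises to a double bond, and on the right C6 still holds its two methyl groups.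

How long has the breaking bond grown at the saddle point? The path begins with O4-C6 at 1.50 Å at the reactant end of the path, and the transition state has O4-C6 at 2.10 Å at the transition state.

By bond order is meant the Wiberg bond order in the IAO basis, by charge the IAO charge, at B3LYP-D3(BJ)/def2-SVP. By that measure, how far has the breaking bond come? Here the calculation has a bond order of 0.39 for O4-C6 at the transition state, and O4-C6 has made 60% of its change in bond order.

Where do the other three bonds stand at this point? The saddle point has a bond order of 1.43 for O4-C3, a bond order of 1.13 for C1-C6 and a bond order of 1.42 for C3-C1.

And where does this point lie between reactant and product? The saddle point is central. The path has a single stage.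

Does charge gather on the two ends of the breaking bond as it stretches? The calculation places -0.37 e on O4 at the reactant end of the path and -0.46 e on O4 at the transition state. For the other end, the pair is 0.26 e on C6 at the reactant end of the path and 0.29 e on C6 at the transition state.

How high is the climb, and where does the step end? The setting, unless another is named: electronic energy, ωB97M-V/def2-TZVP//B3LYP-D3(BJ)/def2-SVP, the gas phase, with a barrier measured from the reactant at its lowest located minimum. The calculation gives a 27.9 kcal/mol barrier at ωB97M-V/def2-TZVP//B3LYP-D3(BJ)/def2-SVP in the gas phase, in electronic energy, above the reactant at its lowest located minimum. For the whole step it arrives at a reaction energy of -15.8 kcal/mol at ωB97M-V/def2-TZVP//B3LYP-D3(BJ)/def2-SVP in the gas phase, in electronic energy, between the reactant and the product, each at its lowest located minimum.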